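At the reactant end of the path stands `COC(=O)CC[C:7]1([O:6]C)[N:3]=[N:1]1`. The molecule is a diazirine: a three-membered ring of one carbon and two nitrogens, with a double bond between the two nitrogens. In the labelled drawing the ring carbon is C7 and the nitrogens are N3 and N1. C7 also carries a methoxy group, bonded through O6, and a chain of two methylene groups that ends in a methyl ester group. That makes four bonds at C7. The reaction as drawn runs `COC(=O)CC[C@@:7]1([O:6]C)[N:3]=[N:1]1>>COC(=O)CC[C:7][O:6]C.[N:3]#[N:1]`. The step drawn here, read from left to right, is a loss of dinitrogen from a diazirine to a carbene.

Reading the two sides against each other, the bonds that must break are C7-N3 and C7-N1, the two ring bonds at C7. They share the atom C7, and each has a nitrogen at its other end. Two bonds break and none forms. The right-hand side holds two species. One is the carbene `C[O:6][C:7]CCC(=O)OC`, in which C7 keeps only O6 and the chain. The other is dinitrogen, `[N:3]#[N:1]`. N3-N1 rises to a triple bond. The ester group, the methylene groups and the methyl group on O6 are drawn alike on both sides.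

What the drawing leaves open is the energy profile between the two sides: the place of its summit and its height. Throughout, energies are given in electronic energy at B3LYP-D3(BJ)/def2-SVP in the gas phase, unless something else is named, and a barrier is counted from the minimum at the reactant end of the path. The bond orders are of Wiberg's kind, in the IAO basis.

Where on the path does the transition state lie? The transition state comes at 27% of the stretch of the path in which the bonds change. The next quantity is the height of that point. How high does it stand? The calculation gives a 26.7 kcal/mol barrier in electronic energy above the minimum at the reactant end of the path at B3LYP-D3(BJ)/def2-SVP in the gas phase. Beside it stands a 28.6 kcal/mol barrier in electronic energy above the minimum at the reactant end of the path at ωB97M-V/def2-TZVP//B3LYP-D3(BJ)/def2-SVP in the gas phase.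

At the saddle point the bonds to look at are C7-N3 and C7-N1. How far have these bonds changed there? The two breaking bonds have made 31% of their change in bond order at the transition state, on average: by that measure (under 40% early, over 60% late) it is early; where it lies on the way, in per cent of the stretch, is another measure. Along the path the bonds change in one stage.

From the saddle point on, the atoms to watch remain C7, N3 and N1. 51% into the stretch of the path in which the bonds change, the electronic energy at B3LYP-D3(BJ)/def2-SVP in the gas phase stands at 17.8 kcal/mol above the minimum at the reactant end of the path; C7-N3 is 2.29 Å long (bond order 0.26), C7-N1 is 1.97 Å long (0.36). C7 stays the atom to look at in the next point, with N3 and N1 as its partners. 96% into that stretch the energy stands at 1.5 kcal/mol; C7-N3 is 2.78 Å long (bond order 0.05), C7-N1 is 2.53 Å long (0.06). The point at 96% of that stretch is not the path's end: its energy stands 6.6 kcal/mol above the minimum at the product end of the path. In the calculation, the step as drawn comes to a -5.1 kcal/mol reaction energy in electronic energy between the minima at the two ends of the path at B3LYP-D3(BJ)/def2-SVP in the gas phase.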